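`O=[N+]([O-])c1ccc([C:6]([O:1][CH2:8][CH:3]=[CH2:7])=[S:4])cc1`

The bonds at S4 and O1 are the ones to look at in `O=[N+]([O-])c1ccc([C:6]([O:1][CH2:8][CH:3]=[CH2:7])=[S:4])cc1>>O=[N+]([O-])c1ccc([C:6](=[O:1])[S:4][CH2:7][CH:3]=[CH2:8])cc1`. S4-C7 forms, and O1-C8 breaks, in the same step. The reactant is built around O1, which links two parts. On one side stands C6, double-bonded to S4 and carrying a benzene ring, with a nitro group on that ring para to C6. On the other side stands an allyl group: C8 is the methylene carbon bonded to O1, C3 is the neighbouring carbon with one hydrogen, and C7 is the methylene end, double-bonded to C3. The allyl group bears no substituent other than hydrogen on C8, C3 or C7. The atoms S4, C6, O1, C8, C3 and C7 make up the ring of six reacting atoms, and at the saddle point this ring lies roughly as in the boat form of cyclohexane. Along the path, S4-C6 drops to a single bond and C6-O1 rises to a double bond. In the allyl group, C3-C7 drops to a single bond and C8-C3 rises to a double bond. In the product, C6 bears O1 as a carbonyl oxygen, S4 bears the allyl group through C7, and C8 is the new methylene end.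

For this reaction's class there is a card (a summary in numbers, counted over reactions of one class), made from 31 reactions that we computed ourselves; as drawn, each is a [3,3] rearrangement of an O-allylic thiono compound to the S-allylic thiolo compound, drawn as one step; these reactions all start from an O-allylic S-methyl xanthate, N,N-dimethylthionocarbamate, O-methyl thionocarbonate or thionoacetate whose allyl part bears one group, an aromatic ring, on the middle carbon, an O-allyl S-aryl xanthate, or an O-allyl thionoester with an aromatic ring on the thiocarbonyl carbon; where a reaction has more than one path, the card counts the one that passes through a boat-shaped saddle point. All energies here are electronic, at ωB97M-V/def2-TZVP//B3LYP-D3(BJ)/def2-SVP in the gas phase, and a barrier is measured from the minimum at the reactant end of the path. The card's barriers have a median of 29.6 kcal/mol; eight of ten lie between 27.4 kcal/mol and 32.3 kcal/mol. On its own members, one left out at a time, the card's estimate errs by 1.4 kcal/mol on the mean and stays within two kcal/mol for 61% of them. The other members' median gives this reaction 29.5 kcal/mol. The calculation on this reaction itself puts the barrier at 31.6 kcal/mol. The range of eight in ten of the card's barriers has this one inside it. The estimate missed by 2.1 kcal/mol, too low; that is larger than the card's mean error of 1.4 kcal/mol. At the saddle point, the card has S4-C7 between 2.49 Å and 2.61 Å in eight of ten reactions and estimates 2.54 Å; calculated: 2.56 Å; the card has O1-C8 between 1.84 Å and 1.91 Å in eight of ten reactions and estimates 1.89 Å; calculated: 1.91 Å.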